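`CC[C:1]#[N+:6][O-:2].O=C1CC[CH:5]=[C:9]1Br`

An ethyl group sits on C1 of one partner, and a bromine atom sits on C9 of the other. The first molecule is propanenitrile oxide, `CC[C:1]#[N+:6][O-:2]`: C1 carries the ethyl group through its methylene carbon and is joined by a triple bond to N6, N6 bears a formal positive charge, and O2, bonded to N6, bears a formal negative charge. The second molecule, `O=C1CC[CH:5]=[C:9]1Br`, is a bromocyclopentenone. Its ring of five carbons holds a ketone carbonyl group, two methylene groups, and the carbons C5 and C9, which share the double bond. C9 stands directly beside the carbonyl carbon and carries the bromine atom and no hydrogen. C5 carries one hydrogen and is bonded to one of the two methylene groups.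

In this step the new bonds C1-C9 and O2-C5 form, C9-C5 drops to a single bond, and C1-N6, drawn triple in the propanenitrile oxide, is drawn double in the product.

The product, `CC[C:1]1=[N:6][O:2][C@H:5]2CCC(=O)[C@@:9]12Br`, is bicyclic. A new five-membered ring of C1, N6, O2, C5 and C9 is fused to the carbocycle, and the two rings share C5 and C9. The ethyl group remains on C1, now a ring carbon. The bromine atom remains on C9, which is bonded to C1, C5 and the carbonyl carbon. C5 keeps its hydrogen and is bonded to O2, C9 and the methylene group. The ketone carbonyl group stands beside C9 as it did in the cyclopentenone, and N6 and O2 carry no formal charge.

34 reactions that we have computed ourselves make up a card of this reaction's class: each, as drawn, a 1,3-dipolar cycloaddition of a nitrile oxide to an alkene, each with a path that joins its two ends; all of them pair a nitrile oxide with a cyclic enone, come from parent structures in which the group on the nitrile oxide's carbon and the group on the double-bond carbon beside the carbonyl carbon of the cyclopentenone are varied, and have 10 to 12 non-hydrogen atoms in all. At ωB97M-V/def2-TZVP//B3LYP-D3(BJ)/def2-SVP in the gas phase, all energies are electronic; a barrier counts from the separated molecules. The card's barriers have a median of 12.2 kcal/mol; eight of ten lie between 8.8 kcal/mol and 15.0 kcal/mol. How far such an estimate carries, the members show: left out in turn and given the median of the others, they are missed by 2.3 kcal/mol on the mean; for 41% of them the estimate lies within two kcal/mol. Left out in its turn, this reaction is given 12.3 kcal/mol. Computed for this reaction itself, the barrier is 9.0 kcal/mol. That lies inside the span of the card's middle eight tenths. At 3.3 kcal/mol too high, the estimate's miss is larger than the card's mean error of 2.3 kcal/mol. At the saddle point, for C1-C9 eight of ten of the card's reactions have 2.11 Å to 2.26 Å, the card estimates 2.21 Å, and the calculation gives 2.21 Å; for O2-C5 eight of ten of the card's reactions have 2.16 Å to 2.56 Å, the card estimates 2.31 Å, and the calculation gives 2.11 Å. As judged by how far its bonds have changed, the saddle point is early.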